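At the reactant end of the path the two partners still carry every bond as drawn on the left of this scheme: `COC(=O)[C:1]#[N+:9][N-:3]C.CS[C:6]#[C:5]C>>COC(=O)[c:1]1[n:9][n:3](C)[c:5](C)[c:6]1SC`. The step drawn here, read from left to right, is a 1,3-dipolar cycloaddition of a nitrile imine to an alkyne.

The drawing alone settles the connectivity. In the nitrile imine, C1 carries the ester group and is joined by a triple bond to N9, which bears a formal positive charge. N9 is bonded in turn to N3, which bears a formal negative charge and a methyl group. In the alkyne, a triple bond joins C6, which carries the methylthio group, to C5, which carries a methyl group. The product as drawn holds a five-membered ring. Its atoms are C1, N9 and N3 from the nitrile imine and C5 and C6 from the alkyne, and the ester group, the methylthio group and both methyl groups remain on them. Two bonds form, C1-C6 and N3-C5. The new bond C1-C6 places the ester-bearing ring carbon beside the sulfur-bearing one, and the new bond N3-C5 places the methyl-bearing nitrogen beside the methyl-bearing carbon.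

What the drawing leaves open concerns energy and position: the height of the path, the place of the transition state along it, and the progress of the forming bonds at that place. The terms of the discussion come here. The setting, unless another is named: electronic energy, B3LYP-D3(BJ)/def2-SVP, the gas phase, with a barrier measured from the complex of the two partners. The charges are IAO charges and the bond orders are of Wiberg's kind, in the IAO basis.

The atoms to watch are C1 and C6 in one pair, N3 and C5 in the other. For these two pairs, 3% of the way along the stretch of the path in which the bonds change, the electronic energy at B3LYP-D3(BJ)/def2-SVP in the gas phase lies 9.0 kcal/mol above the complex of the two partners; C1-C6 measures 2.61 Å (bond order 0.08), N3-C5 measures 2.61 Å (0.07).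

Where does the transition state lie? The transition state comes at 21% of the stretch of the path in which the bonds change. How high does it stand? The calculation gives a barrier of 11.2 kcal/mol at B3LYP-D3(BJ)/def2-SVP in the gas phase, in electronic energy, above the complex of the two partners. Beside it stands a barrier of 13.7 kcal/mol at ωB97M-V/def2-TZVP//B3LYP-D3(BJ)/def2-SVP in the gas phase, in electronic energy, above the complex of the two partners. How far have the two forming bonds come at that point? The two forming bonds have made 15% of their change in bond order at the transition state, on average: by that measure (under 40% early, over 60% late) it is early; where it lies on the way, in per cent of the stretch, is another measure. Along the path the bonds change in one stage.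

C1, C6, N3 and C5 are the atoms to read again toward the close of the stretch, with N9 between C1 and N3 in the ring. For C1-C6 and N3-C5, 97% of the way along the stretch of the path in which the bonds change, the electronic energy at B3LYP-D3(BJ)/def2-SVP in the gas phase lies 76.4 kcal/mol below the complex of the two partners; C1-C6 measures 1.49 Å (bond order 1.21), N3-C5 measures 1.44 Å (1.15). At 97% of that stretch the path is not yet at its end: the energy there lies 28.9 kcal/mol above the minimum at the product end of the path. The step carries a reaction energy of -105.3 kcal/mol at B3LYP-D3(BJ)/def2-SVP in the gas phase, in electronic energy, between the minima at the two ends of the path.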